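`Oc1ccc([C@@H:4]2[CH:6]=[CH:7][CH:1]=[CH:5]2)cc1`

What sits at the reacting atoms? The reactant is a cyclopentadiene, a ring of five carbons, with a para-hydroxyphenyl group on its one saturated carbon. That carbon, C4, also bears H4, and the step as drawn is `Oc1ccc([C@@H:4]2[CH:6]=[CH:7][CH:1]=[CH:5]2)cc1>>Oc1ccc([C:4]2=[CH:6][CH:7]=[CH:1][CH2:5]2)cc1`. As drawn, from left to right, this step is a [1,5]-sigmatropic hydrogen shift.

What lies next to C4? Its two ring neighbours are C5 and C6, and each of them bears one hydrogen of its own. C6 is joined to C7 by a double bond, and C5 is joined to C1 by a double bond. C7 and C1, each with one hydrogen, are linked by a single bond. The para-hydroxyphenyl group stays bonded to C4 through the whole step, and its hydroxyl group and benzene ring hold no bond that changes.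

Which bonds to hydrogen change? H4-C4 breaks and H4-C5 forms, both in the same step. The hydrogen passes between two ring atoms that are directly bonded, C4 and C5.

What becomes of the carbon framework? No ring bond breaks, and the ring of five carbons stays closed. C4-C6 rises to a double bond, and C7-C1 rises to a double bond. C6-C7 drops to a single bond, and C1-C5 drops to a single bond.

What is new in the product? The product, `Oc1ccc([C:4]2=[CH:6][CH:7]=[CH:1][CH2:5]2)cc1`, has C5 as its saturated ring carbon, bearing H4 and its own hydrogen. C4 now bears no hydrogen, and it holds the para-hydroxyphenyl group as a doubly bonded ring carbon.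

The geometries come from B3LYP-D3(BJ)/def2-SVP; the barriers, electronic energies in the gas phase, count from the reactant at its lowest located minimum. This step's barrier reads 23.1 kcal/mol at B3LYP-D3(BJ)/def2-SVP and 24.1 kcal/mol at ωB97M-V/def2-TZVP, a move by +1.0 kcal/mol. Of its class 502 steps are computed alike: for them that move has a median of +3.3 kcal/mol, and eight of ten lie between +0.8 kcal/mol and +4.5 kcal/mol: this step lies inside that span. A next step of this class computed alike: its barrier at B3LYP-D3(BJ)/def2-SVP plus the class's median, give or take 2.5 kcal/mol, is what to expect at ωB97M-V/def2-TZVP: it held in eight of ten or more of these steps. Tried on this step: 26.4 kcal/mol expected, 24.1 kcal/mol found at ωB97M-V/def2-TZVP: off by 2.3 kcal/mol, inside the allowance.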